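Which groups sit on the reacting atoms of `C[N+:5](C)([O-:1])[C@H:4]1CC[CH2:6]1>>C[N:5](C)[OH:1].C1C[CH:6]=[CH:4]1`? N5 is bonded to four atoms: the carbons of two methyl groups, O1 and the ring carbon C4. N5 bears a formal positive charge and O1, which has no other bond, a formal negative charge, and the molecule as a whole is neutral. C4 bears one hydrogen besides N5, and its ring neighbour C6 bears two hydrogens, one of them H6.

As drawn, from left to right, this step is a Cope elimination.

What does the carbon skeleton look like? `C[N+:5](C)([O-:1])[CH:4]1CC[CH2:6]1` holds a four-membered ring of carbons, made up of C4, C6 and two methylene groups. C4 and C6 are directly bonded to each other. The two methylene groups carry no label, and none of their bonds changes.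

How are the named atoms linked? Bonded in sequence, H6, C6, C4, N5 and O1 form a chain of five atoms, with H6 at one end and O1 at the other.

Which bonds change? H6 passes from carbon to oxygen: H6-C6 breaks and H6-O1 forms, a new bond between the two ends of that chain. C4-N5 breaks in the same step, and C6-C4 rises to a double bond. The nitrogen-oxygen bond stays in place, and so do both methyl groups.

What comes out? Two neutral molecules form. In `C[N:5](C)[OH:1]`, O1 now bears the former H6, and both formal charges are gone. `[CH:6]1=[CH:4]CC1` keeps the four-membered ring, now with a double bond between C4 and C6, each of which bears one hydrogen.

Gas phase, electronic energies, barriers from the reactant at its lowest located minimum; the geometries come from B3LYP-D3(BJ)/def2-SVP.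

25.3 kcal/mol at B3LYP/def2-SVP, 26.1 kcal/mol at B3LYP-D3(BJ)/def2-SVP: this step's barrier moves by +0.8 kcal/mol between the two.

The 58 steps of its class computed alike show +0.6 kcal/mol in the median for that change, eight of ten between -0.2 kcal/mol and +1.3 kcal/mol: this step lies inside that span.

For a next step of this class computed alike: add the class's median to the barrier at B3LYP/def2-SVP and allow for 0.8 kcal/mol: in eight of ten or more of these steps the sum lay that near the barrier at B3LYP-D3(BJ)/def2-SVP.

For this step the sum is 25.9 kcal/mol and the barrier at B3LYP-D3(BJ)/def2-SVP 26.1 kcal/mol: 0.2 kcal/mol apart, within the allowance; without the median added the miss is 0.8 kcal/mol; this step is itself among the 58 steps counted. On the same geometries the more reliable ωB97M-V/def2-TZVP gives this step a barrier of 34.6 kcal/mol.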